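Take the step as drawn: `O=[C:6]=[CH2:9].COC[C:7]#[CH:2]>>COC[C:7]1=[CH:2][C:6](=O)[CH2:9]1`. What sits on the reacting atoms? C6 bears the carbonyl oxygen and is joined to the methylene end C9. C2 is the terminal alkyne carbon with its one hydrogen, and C7 carries the methoxymethyl group. C9-C7 and C6-C2 are the two new bonds. The product holds a four-membered ring.

The step drawn here, read from left to right, is a [2+2] cycloaddition of a ketene with an alkyne to a cyclobutenone.

What could be said before any number? The forecaster reasoned that an alkyne should be a poorer partner than an alkene, since the triple bond would be tighter and overlap with the ketene would be harder to achieve. It reasoned that the barrier should sit above that of the corresponding alkene case. The forecaster expected no strong electronic acceleration from the weakly donating methoxymethyl group or the unsubstituted ketene. The forecaster reasoned that trading two pi bonds for two sigma bonds should make the step exothermic. It reasoned that the four-membered ring and the lost cumulene stabilisation should reduce this gain, but the second premise is mistaken, since giving up a ketene's cumulated double bonds on balance favours cycloaddition.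

A sceptic first wants the terms of any number: the level is ωB97M-V/def2-TZVP//B3LYP-D3(BJ)/def2-SVP in the gas phase and the energies are given in electronic energy, unless something else is named; a barrier is counted from the separated molecules.

How high is the saddle point, then? The calculation finds a barrier in electronic energy above the separated molecules at ωB97M-V/def2-TZVP//B3LYP-D3(BJ)/def2-SVP in the gas phase that comes to 29.3 kcal/mol. The blind forecast of 32.0 kcal/mol for the barrier in electronic energy above the separated molecules at ωB97M-V/def2-TZVP//B3LYP-D3(BJ)/def2-SVP in the gas phase lies 2.7 kcal/mol over the calculated value.

Is that bare number all one has to know? Zero-point energy enters next, and the step then shows a barrier in electronic energy with zero-point energy above the separated molecules at ωB97M-V/def2-TZVP//B3LYP-D3(BJ)/def2-SVP in the gas phase that comes to 31.3 kcal/mol. The enthalpy of activation is the heat content of the saddle point minus that of the starting point, with zero-point and thermal motion included. That quantity appears here as a barrier in enthalpy above the separated molecules at ωB97M-V/def2-TZVP//B3LYP-D3(BJ)/def2-SVP in the gas phase that comes to 30.2 kcal/mol.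

What happens once free energy is asked for? The computed answer is a barrier in free energy (harmonic, 1 atm) above the separated molecules at ωB97M-V/def2-TZVP//B3LYP-D3(BJ)/def2-SVP in the gas phase that comes to 42.6 kcal/mol. Treating the low modes separately brings a barrier in free energy (low modes after Grimme, 1 atm) above the separated molecules at ωB97M-V/def2-TZVP//B3LYP-D3(BJ)/def2-SVP in the gas phase that comes to 43.1 kcal/mol.

And the standard state? This choice leads to a barrier in free energy (harmonic, 1 M) above the separated molecules at ωB97M-V/def2-TZVP//B3LYP-D3(BJ)/def2-SVP in the gas phase that comes to 40.7 kcal/mol. With the low modes treated separately, the entry becomes a barrier in free energy (low modes after Grimme, 1 M) above the separated molecules at ωB97M-V/def2-TZVP//B3LYP-D3(BJ)/def2-SVP in the gas phase that comes to 41.2 kcal/mol.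

Every count so far has started from the separated molecules. The partners can also sit as a complex, the minimum at the reactant end of the path. How far apart do those two zeros lie? Counted from the complex of the two partners the barrier in electronic energy at B3LYP-D3(BJ)/def2-SVP in the gas phase is 4.4 kcal/mol higher than counted from the separated molecules. One caution: in a basis of this size each partner borrows the other's basis functions once the two are close, which lowers the complex and the transition state by a few kcal/mol against the separated molecules (basis-set superposition).

What does the count from the complex come to? The calculation reports a barrier in electronic energy above the complex of the two partners at ωB97M-V/def2-TZVP//B3LYP-D3(BJ)/def2-SVP in the gas phase that comes to 32.5 kcal/mol. From that same zero, the low-mode treatment yields a barrier in free energy (low modes after Grimme, 1 atm) above the complex of the two partners at ωB97M-V/def2-TZVP//B3LYP-D3(BJ)/def2-SVP in the gas phase that comes to 35.6 kcal/mol.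

Where does the step lead? The path ends with a -36.7 kcal/mol reaction energy in electronic energy between the minima at the two ends of the path at ωB97M-V/def2-TZVP//B3LYP-D3(BJ)/def2-SVP in the gas phase. The same minima show a -39.0 kcal/mol reaction energy in electronic energy between the minima at the two ends of the path at B3LYP-D3(BJ)/def2-SVP in the gas phase. The separate molecules have a -39.9 kcal/mol reaction energy in electronic energy between the separate, relaxed molecules of the two sides at ωB97M-V/def2-TZVP//B3LYP-D3(BJ)/def2-SVP in the gas phase. The blind forecast of -40.0 kcal/mol for the reaction energy in electronic energy between the separate, relaxed molecules of the two sides at ωB97M-V/def2-TZVP//B3LYP-D3(BJ)/def2-SVP in the gas phase lies 0.1 kcal/mol under the calculated value and counts as a hit.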